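`C/[CH:7]=[C:3](/C)[O:9][B:8](C)C.C=C[CH:2]=[O:4]`

Look at the ring of six atoms in which the bonds change: C7, C3, O9, B8, O4 and C2. Which molecules bring those atoms? You can read that from the reaction as drawn: `C/[CH:7]=[C:3](/C)[O:9][B:8](C)C.C=C[CH:2]=[O:4]>>C=C[C@H:2]([C@H:7](C)[C:3](C)=[O:9])[O:4][B:8](C)C`. As drawn, from left to right, this step is an aldol addition of a boron enolate to an aldehyde over a ring of six in which boron passes from the enolate's oxygen to the aldehyde's.

The left side holds two molecules. The enolate, `C/[CH:7]=[C:3](/C)[O:9][B:8](C)C`, brings C7 and C3, joined by a double bond, with O9 on C3 and B8 on O9. The aldehyde, `C=C[CH:2]=[O:4]`, brings C2 and O4, joined by a double bond. What else sits on these atoms? C7 and C3 each carry a methyl group, B8 carries two methyl groups, and C2 carries a vinyl group. The right side holds one molecule, `C=C[C@@H:2]([O:4][B:8](C)C)[C@H:7](C)[C:3](C)=[O:9]`, a methyl ketone in which O4, bearing boron, sits on C2. Which bonds are new there? C7-C2 forms, joining the two carbon chains, and B8-O4 forms. And which bond is gone? O9-B8 breaks, and you find boron on the aldehyde's oxygen. What happens to the double bonds of the drawing? C3-O9 rises to a double bond, C7-C3 drops to a single bond, and O4-C2 drops to a single bond. C2 and C7 are stereocentres in the product, each drawn with a defined configuration.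

A reaction energy here is the product side's energy less the reactant side's, taken between the separate, relaxed molecules of the two sides; the geometries, the harmonic frequencies and the energies all come from one level, B3LYP-D3(BJ)/def2-SVP in the gas phase; throughout this class two molecules become one; for the free energies every species is an ideal gas at 1 atm and 298.15 K; the entropy term is minus the temperature times the change of entropy, product side less reactant side, a plus sign for entropy lost. The correction of this step is +15.9 kcal/mol: its reaction energy is -25.9 kcal/mol in electronic energy and -10.0 kcal/mol in free energy. The entropy term, taken alone, is +13.1 kcal/mol: joining two molecules into one turns translation and rotation into vibration; zero-point energy and thermal enthalpy account for the other +2.8 kcal/mol of the correction. Whatever the class, over 30,148 computed steps in which two molecules become one, the largest with 28 non-hydrogen atoms, the correction has a median of +18.1 kcal/mol, and four in five lie between +16.0 kcal/mol and +19.8 kcal/mol; where no class is known, the rule by the count of molecules serves: add 18.1 kcal/mol to the electronic reaction energy and keep a margin of 2.1 kcal/mol. The margin is too narrow for some kinds of joining, though, whose correction is only about 15 kcal/mol. Narrowed to this class (70 counted steps) the median correction is +16.3 kcal/mol and four in five fall between +15.0 kcal/mol and +16.9 kcal/mol; this step's own correction lies inside that range. To estimate the reaction energy in free energy of a further step of this class, add 16.3 kcal/mol to its electronic reaction energy and allow a margin of 1.3 kcal/mol, and at least four in five of the counted corrections lie that near the median; such a margin covers the correction alone and says nothing of how accurate either reaction energy is. The rule by the count of molecules, worked on this step, gives -7.8 kcal/mol where the calculation has -10.0 kcal/mol: 2.2 kcal/mol apart, outside that rule's margin of 2.1 kcal/mol. By the class's rule the estimate is -25.9 kcal/mol plus 16.3 kcal/mol, or -9.6 kcal/mol: a gap of 0.4 kcal/mol to the computed -10.0 kcal/mol, inside that rule's margin of 1.3 kcal/mol; here the class's rule comes nearer.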